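What can be read off the drawing before any number is asked for? The reactant `C=[C:8](O/[C:9](C)=[CH:10]/N)[OH:1]` has one oxygen bridging two carbons, C8 and C9. C8 bears the hydroxyl oxygen O1 and a double bond to a methylene end. C9 bears a methyl group and a double bond to C10, and C10 bears the amino group.

Which bonds does each channel change? Both close C8-C9, a new bond that makes a three-membered ring with the bridging oxygen. In channel 1, `C=[C:8](O/[C:9](C)=[CH:10]/N)[OH:1]>>C=[C:8]1O[C:9]1(C)[CH:10](N)[OH:1]`, C8-O1 breaks and C10-O1 forms, and the reacting atoms form a ring of four atoms at the transition state. In channel 2, `C/[C:9](O[C:8](O)=[CH2:7])=[CH:10]\[NH2:2]>>[H]/[N:2]=[CH:10]/[C:9]1(C)O[C:8]1(O)[CH3:7]`, the labels add the amino nitrogen N2, whose moving hydrogen is called H2 here, and the methylene carbon C7. There N2-H2 breaks and C7-H2 forms, and the ring of reacting atoms at the transition state has six atoms.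

What would one expect from the structures alone? The forecaster reasoned that the shared ring closure could not separate the channels, so that the difference should lie in what accompanies it. It expected the shift of oxygen in channel 1 to need a cramped four-centre arrangement with oxygen partly bonded to two carbons at once. The forecaster thought that the product of channel 1 would offer little stabilisation. For channel 2 the forecaster argued that hydrogen should move easily within a comfortable six-atom ring, and that the new imine would make up for the cost of the oxirane. The forecaster expected that channel 2 would have the clearly lower barrier.

What has to be fixed before an energy is quoted? The convention: barriers are counted from the reactant as the data set optimised it on its own; unless something else is named they are given in electronic energy, in the gas phase, at B3LYP-D3/TZVP. The energies are the RGD1 data set's own, at B3LYP-D3/TZVP; the set assigned each saddle point to its reaction with a trained classifier and reports no path followed from any of them at a DFT level; bond orders and charges are ours, at B3LYP-D3(BJ)/def2-SVP on the data set's geometries. On the two barriers: the blind forecast that channel 2 would have the lower barrier holds: the barrier in electronic energy at B3LYP-D3/TZVP in the gas phase (above the reactant as the data set optimised it on its own) on channel 2, 61.2 kcal/mol, is lower than that on channel 1, 73.2 kcal/mol. As for the size of the separation, the blind forecast of 12.0 kcal/mol for the gap by which channel 2 would lie below the other, both barriers taken in electronic energy at B3LYP-D3/TZVP in the gas phase (above the reactant as the data set optimised it on its own), came out exactly right, which counts as a hit.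

What does that leave open about the outcome? In the calculation the barrier in electronic energy at B3LYP-D3/TZVP in the gas phase (above the reactant as the data set optimised it on its own) of channel 2 lies 12.0 kcal/mol below that of channel 1. No winner is named among these channels: the data set holds further channels from this reactant that are not told here.

Do the two product sides differ in energy? Here the reaction energy in electronic energy at B3LYP-D3/TZVP in the gas phase (between the molecules of the two sides, each as the data set optimised it on its own) on channel 1, 10.8 kcal/mol, is higher than that on channel 2, -0.6 kcal/mol.

How far have the bonds come at each saddle point? That question needs a definition: bond orders are Wiberg bond orders in the IAO basis and charges are IAO charges, at B3LYP-D3(BJ)/def2-SVP on the data set's geometries. For channel 1, the transition state of channel 1 is central, and C8-C9 is further along than C10-O1 at the transition state of channel 1. Against the breaking bond, at the transition state of channel 1, C8-C9 is further along than C8-O1. For channel 2, the transition state of channel 2 is early, and at the transition state of channel 2, C7-H2 is less advanced than C8-C9. Likewise C8-C9 is further along than N2-H2 at the transition state of channel 2.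

How evenly do the bonds change in each? Side by side, the synchronicity at the transition state of channel 2, 0.59, is smaller than that at the transition state of channel 1, 0.81.

Where does the charge sit? Channel 1 shows a charge of 0.34 e on C8 at the transition state of channel 1 and a charge of -0.59 e on O1. Channel 2 shows a charge of 0.40 e on C8 at the transition state of channel 2, a charge of -0.49 e on C7 and a charge of 0.22 e on H2. On the carbon that both closures share, the charge on C9 at the transition state of channel 1, 0.13 e, and that at the transition state of channel 2, 0.15 e, are about the same.

And the mean share of change across the three forming and breaking bonds? The optimised saddle points say that the mean share of their change in bond order that the three forming and breaking bonds have made at the transition state of channel 2, 38%, is smaller than that at the transition state of channel 1, 57%.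

Does the mean share go along with the barrier here?

In this pair the lower barrier in electronic energy at B3LYP-D3/TZVP in the gas phase goes with the smaller mean share of their change in bond order that the three forming and breaking bonds have made at the transition state.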